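Draw the step and start with the groups: `C/[C:3]([N:7]=[N+:5]=[N-:1])=[N:6]\c1ccc(F)cc1>>C[c:3]1[n:7][n:5][n:1][n:6]1-c1ccc(F)cc1`. On the left, C3 carries a methyl group and has two nitrogens beside it. N6 is joined to C3 by a double bond and carries the fluorophenyl ring, with the fluorine para to that nitrogen. N7 is joined to C3 by a single bond and is the inner end of an azide chain that runs N7, N5, N1, with the positive formal charge on the middle atom N5 and the negative one on the terminal atom N1. One carbon therefore holds both an imine nitrogen and an azide, and the drawing shows no second molecule: this compound reacts with itself.

Now walk along the atoms: C3, N7, N5, N1, N6, and N6 is bonded back to C3. Those five atoms can close up if the terminal nitrogen N1 bonds to the imine nitrogen N6. The right-hand side is exactly that. The product is a five-membered ring of one carbon and four nitrogens, with the methyl group on the carbon and the fluorophenyl ring on a nitrogen next to it. Nothing leaves and nothing comes in, as both sides hold the same atoms, so the step is an isomerisation. The methyl group and the aryl ring come through unchanged as drawn, and the product carries no formal charges. Anyone holding this azide in a flask has one plain question about the closure of N6-N1: how high is the barrier?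

Energies are electronic, at B3LYP-D3(BJ)/def2-SVP; the barrier is counted from the minimum at the reactant end of the path; each number in a solvent rests on single points at the gas-phase geometries and is set against the gas phase; 0.5 kcal/mol or less counts as about the same. The calculation finds a barrier of 14.1 kcal/mol in the gas phase for this step. With the conductor-like model, acetonitrile lowers the barrier by 0.6 kcal/mol; toluene lowers it by 0.3 kcal/mol: the second counts as about the same as in the gas phase. With SMD, acetonitrile lowers the barrier by 1.3 kcal/mol; toluene lowers it by 0.9 kcal/mol. For acetonitrile SMD leaves the barrier 0.7 kcal/mol below the conductor-like model's, the larger of the two gaps between the models. The charges are IAO charges. The labelled atoms are C3, the carbon that carries the methyl group, N6, the nitrogen that carries the fluorophenyl ring, and N7, N5 and N1, the azide chain; at them N6-N1 forms, N6-C3 and N7-N5 each drop to a single bond, C3-N7 gains double-bond character, and N5-N1 changes its bond order. The labelled atoms bear 0.26 e less charge, whatever its sign, at the transition state than at the reactant end of the path. In every 100 steps computed alike whose labelled atoms bear over 0.10 e less charge, signs aside, at the transition state, acetonitrile in the conductor-like model lowers the barrier in 31, raises it in 33 and leaves it about the same in 36: this step belongs to the 31 with the lower barrier; in SMD acetonitrile lowers this step's barrier.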